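Let us put both molecules on the board and read them. On the left stands `[O:9]=[C:6]=CF`: a fluorine sits on the terminal carbon, and next to that carbon stands C6, the central ketene carbon, double-bonded to O9. On the right stands `CO[CH:8]=[C:3]=O`: a methoxy group sits on C8, the terminal carbon, and C8 is double-bonded to C3, the central ketene carbon, which carries an oxygen of its own. Each of the two terminal carbons also bears one hydrogen.

Now we draw the product, `CO[C@H:8]1[C:3](=O)[O:9]/[C:6]1=C/F`. It holds a four-membered ring. Going around that ring we meet C8, C6, O9 and C3. The methoxy group still sits on C8, the fluorine now stands on a carbon outside the ring that is double-bonded to C6, and C3 carries a carbonyl oxygen. Two bonds form, C8-C6 and C3-O9. C8-C3 drops to a single bond, and so does C6-O9.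

As drawn, from left to right, this step is a [2+2] cycloaddition of two ketenes to a 4-alkylidene beta-lactone (the diketene type).

We are going to track these bonds, and one definition goes up now. By bond order is meant the Wiberg bond order in the IAO basis.

What should happen, judging from the structures alone? The forecaster reasoned that the methoxy group should push electron density onto C8 and make that carbon nucleophilic, but mistook the cause: a methoxy group donates to the far carbon of the double bond, and C8 owes its nucleophilicity to the ketene's own polarity. It expected the fluorine to draw density out of C6, the electrophilic site of its ketene. The opening move should then be the attack of C8 on C6, with O9 becoming negatively charged. Only then would O9 swing onto C3 and close the ring. The forecaster concluded that C8-C6 should change first and C3-O9 should change subsequently. One would expect a path in two stages, with ring closure as a second phase of the descent. It reasoned that a partly built C8-C6 and an oxygen still distant from C3 should put the transition state at the centre of the path. The forecaster judged that two electronically complementary partners should meet a lowered barrier.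

One convention goes on the board ahead of any energy: what follows is electronic energy at B3LYP-D3(BJ)/def2-SVP in the gas phase wherever nothing else is named, with each barrier counted from the complex of the two partners.

Now we walk the path from the reactant end. The two distances to watch are C8-C6 and C3-O9, and we take them at the start of the stretch in which the bonds change. 1% into the stretch of the path in which the bonds change, the electronic energy at B3LYP-D3(BJ)/def2-SVP in the gas phase stands at 3.2 kcal/mol above the complex of the two partners; C8-C6 is 2.51 Å long (bond order 0.10), C3-O9 is 2.73 Å long (0.03).

Where along that stretch is the saddle point? The transition state comes at 30% of the stretch of the path in which the bonds change. And how high is it? The calculation gives a 7.3 kcal/mol barrier in electronic energy above the complex of the two partners at B3LYP-D3(BJ)/def2-SVP in the gas phase. Beside that stands an 8.5 kcal/mol barrier in electronic energy above the complex of the two partners at ωB97M-V/def2-TZVP//B3LYP-D3(BJ)/def2-SVP in the gas phase. The blind forecast of 18.0 kcal/mol for the barrier in electronic energy above the complex of the two partners at B3LYP-D3(BJ)/def2-SVP in the gas phase was 10.7 kcal/mol too high. On its place along the path, the blind forecast that the transition state would be central does not hold: judged by how far the bond changes have come, the transition state is early.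

Which of the two bonds has come further by the saddle point? C8-C6 is further along than C3-O9 at the transition state. How do the two compare across the whole stretch? C8-C6 reaches half of its change at 38% of the stretch of the path in which the bonds change, and C3-O9 reaches half of its change at 64% of that stretch. The sequence of the two: the blind forecast that C8-C6 would change before C3-O9 along the path holds: along the path C3-O9 lags behind C8-C6. For the shape of the whole path, the forecast that the path would run in two stages does not hold: the path has a single stage.

We take one more look at the ring atoms, now beyond the saddle point, with the same two bonds in view. 75% into the stretch of the path in which the bonds change, the electronic energy at B3LYP-D3(BJ)/def2-SVP in the gas phase stands at 17.9 kcal/mol below the complex of the two partners; C8-C6 is 1.56 Å long (bond order 0.87), C3-O9 is 1.72 Å long (0.64). The point at 75% of that stretch is not the path's end: its energy stands 25.9 kcal/mol above the minimum at the product end of the path. The step has a reaction energy in electronic energy between the minima at the two ends of the path at B3LYP-D3(BJ)/def2-SVP in the gas phase that comes to -43.8 kcal/mol.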